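The bonds to be made can be read from the drawing `[CH2:3]=[NH+:7][CH2-:1].CO[CH:6]=[CH2:8]>>CO[C@H:6]1[CH2:1][NH:7][CH2:3][CH2:8]1`. C3-C8 forms between the methylene end of the dipole at C3 and the terminal carbon of the alkene, and C1-C6 forms between the formally negative carbon C1 and the carbon that carries the methoxy group. In the same step, C3-N7 drops to a single bond, and C8-C6 drops to a single bond. The formal charges on C1 and N7 are gone in the product, and the new ring holds five atoms: C6, C1, N7, C3 and C8. The step drawn here, read from left to right, is a 1,3-dipolar cycloaddition of an azomethine ylide to an alkene. The calculation locates an exo transition state, with methoxy as the reference group.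

How high is the barrier of this step? In which kind of energy is it quoted, and from which zero is it counted? All the numbers below belong to one and the same saddle point. Throughout, energies are given in electronic energy at ωB97M-V/def2-TZVP//B3LYP-D3(BJ)/def2-SVP in the gas phase and a barrier is counted from the separated molecules, unless something else is named. On that convention, the step has a barrier of 4.1 kcal/mol in electronic energy above the separated molecules at ωB97M-V/def2-TZVP//B3LYP-D3(BJ)/def2-SVP in the gas phase.

What becomes of this number once vibrational terms enter? The next kind of energy brings a barrier of 5.6 kcal/mol in electronic energy with zero-point energy above the separated molecules at ωB97M-V/def2-TZVP//B3LYP-D3(BJ)/def2-SVP in the gas phase. Enthalpy comes next, with a barrier of 4.8 kcal/mol in enthalpy above the separated molecules at ωB97M-V/def2-TZVP//B3LYP-D3(BJ)/def2-SVP in the gas phase. The next quantity is the one that enters a rate through transition state theory, the reversible work of carrying the reactants to the saddle point at fixed temperature and pressure. For this step the calculation arrives at a barrier of 16.9 kcal/mol in free energy (harmonic, 1 atm) above the separated molecules at ωB97M-V/def2-TZVP//B3LYP-D3(BJ)/def2-SVP in the gas phase. How are the low modes treated, and does that choice register? The alternative treatment gives a barrier of 17.1 kcal/mol in free energy (low modes after Grimme, 1 atm) above the separated molecules at ωB97M-V/def2-TZVP//B3LYP-D3(BJ)/def2-SVP in the gas phase. Which standard state applies? The harmonic treatment, with the other standard state, comes to a barrier of 15.0 kcal/mol in free energy (harmonic, 1 M) above the separated molecules at ωB97M-V/def2-TZVP//B3LYP-D3(BJ)/def2-SVP in the gas phase. The low-mode treatment, with that same standard state, comes to a barrier of 15.2 kcal/mol in free energy (low modes after Grimme, 1 M) above the separated molecules at ωB97M-V/def2-TZVP//B3LYP-D3(BJ)/def2-SVP in the gas phase.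

From where is the climb counted? A second zero lies where the two partners have already met, and from it the step has a barrier of 5.1 kcal/mol in electronic energy above the complex of the two partners at ωB97M-V/def2-TZVP//B3LYP-D3(BJ)/def2-SVP in the gas phase. The same zero serves for the free energy, with a barrier of 7.8 kcal/mol in free energy (low modes after Grimme, 1 M) above the complex of the two partners at ωB97M-V/def2-TZVP//B3LYP-D3(BJ)/def2-SVP in the gas phase. Counted from the complex of the two partners the barrier in electronic energy at B3LYP-D3(BJ)/def2-SVP in the gas phase is 2.0 kcal/mol higher than counted from the separated molecules. Keep basis-set superposition in mind: with a double-zeta basis, partners that sit close use each other's basis functions, so the complex and the saddle point both come out a few kcal/mol too low relative to the separated molecules.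

Where does the step lead? The path shows a reaction energy of -59.4 kcal/mol in electronic energy between the minima at the two ends of the path at B3LYP-D3(BJ)/def2-SVP in the gas phase. The step ends with a reaction energy of -68.0 kcal/mol in electronic energy between the minima at the two ends of the path at ωB97M-V/def2-TZVP//B3LYP-D3(BJ)/def2-SVP in the gas phase.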